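`[Au+:2]<-1(<-[C:3](c2c([NH2:5])cc(c(c2)S(=O)(Nc2nc(cc(C)n2)C)=O)C)#[C:1]1C)<-[P:4](c1ccccc1)(C)C`

Begin with what stays put on both sides: the sulfonamide with its pyrimidine ring, the methyl group on the benzene ring, and the methyl group on C1. Here is the whole step: `[Au+:2]<-1(<-[C:3](c2c([NH2:5])cc(c(c2)S(=O)(Nc2nc(cc(C)n2)C)=O)C)#[C:1]1C)<-[P:4](c1ccccc1)(C)C>>[Au:2]([C:3]1=[C:1]([NH2+:5]c2c1cc(S(Nc1nc(cc(C)n1)C)(=O)=O)c(C)c2)C)<-[P:4](C)(c1ccccc1)C`

OrbMol v2 (a neural network potential) produced both energies and geometries. What sits on the metal? At the start Au2 holds dimethylphenylphosphine, and the alkyne C3-C1 sits on the metal too. An arrow marks a ligand atom that lends electrons to the metal, and arrows from neighbouring carbons stand for one side-on hold. Now find the amine N5: it sits on the benzene ring, on the carbon next to the one that bears C3. What happens here is the attack of an ortho heteroatom on an aryl alkyne bound to gold. Which atoms move? As the drawing has it, C1-N5 forms, and Au2-C1 breaks. At the end a new ring fused to the benzene ring holds N5, C1 and C3, and Au2 sits on C3 alone.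

How far along is the new bond? At the saddle point C1-N5 is 2.32 Å, in the product form 1.52 Å. Does the metal let go of C1 in step with that? Au2-C1 moves from 2.31 Å through 2.91 Å at the saddle point to 3.10 Å. And what happens between the metal and C3? Au2-C3 reads 2.11 Å in the transition structure, against 2.29 Å in the reactant form and 2.07 Å in the product form. The angle Au2-C3-C1 runs from 75° through 117° in the transition state to 130°. What becomes of the alkyne? C3-C1 is 1.23 Å in the reactant form, 1.26 Å at the saddle and 1.33 Å in the product form. Does the phosphine hold its place? Au2-P4 measures 2.29 Å at the transition state, against 2.30 Å in the reactant form and 2.31 Å in the product form. How does the metal sit between phosphorus and carbon? The angle P4-Au2-C3 goes from 163° at the transition state to 175° in the product form.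

What does the step cost? OrbMol v2 aims to copy ωB97M-V/def2-TZVPD, and a small network taught at this level on similar steps corrected the electronic energies. The complex is a cation with one charge, taken without a counterion. Gas-phase electronic energy is meant, counted from the starting minimum, unless said otherwise. The path crosses a saddle point 18.2 kcal/mol above the start in electronic energy. One initial conformer lies behind the barrier. The step ends 1.4 kcal/mol below its start in electronic energy, which leaves 19.6 kcal/mol in electronic energy for the reverse step. Zero-point energy is left out of the electronic energies. The thermal terms come from the uncorrected potential. And the free energy? You face a free energy barrier of 18.3 kcal/mol at 298 K and one atmosphere (Grimme's treatment of low modes), and the free energy of the step at 298 K comes to 2.7 kcal/mol.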